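Notes to self on the loss of dihydrogen from a hydrazone nitrogen. On seeing the structures, the forecaster thought of a one-centre elimination, in which both hydrogens on the terminal nitrogen would leave as a pair and bond to each other. The reaction as drawn is `[H]/N=C(N)\C(N)=[N:7]\[NH2:4]>>[H]/N=C(/N)C(N)=[N+:7]=[N-:4].[H][H]`.

What the drawing shows: in the reactant `[H]/N=C(N)\C(N)=[N:7]\[NH2:4]`, N4 carries H4a and H4b and is singly bonded to N7. In the products `[H]/N=C(/N)C(N)=[N+:7]=[N-:4]` and `[H][H]`, N4 carries no hydrogen and has a formal negative charge, N7 has a formal positive charge, and the two hydrogens are bonded to each other. N4-H4a breaks, N4-H4b breaks, and H4a-H4b forms. The three reacting atoms N4, H4a and H4b make a three-membered ring at the transition state. The amino groups and the imine group on the carbon skeleton are drawn the same on both sides.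

The forecaster reasoned that such an extrusion from one saturated nitrogen would be intrinsically difficult. It reasoned that the two hydrogens would have to be squeezed toward each other while both of their bonds to nitrogen stretched. It argued that the electrons left on the nitrogen would need reorganising into the nitrogen-nitrogen pi system. The forecaster judged that a closed-shell diazo product should help compared with a bare nitrene. It also expected that two strong bonds to hydrogen would be paid for with one hydrogen-hydrogen bond and some extra nitrogen-nitrogen bonding, so it expected a very high barrier. The forecaster concluded that a product so costly to reach should give a late transition state. It pictured a hydrogen-hydrogen bond close to finished, and it expected both nitrogen-hydrogen bonds to be stretched substantially in a nearly symmetric departure.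

The saddle point and the energies are the RGD1 data set's: electronic energies at B3LYP-D3/TZVP in the gas phase, each side as the set optimised it, each molecule on its own. The set assigned the saddle point to this reaction with a trained classifier and reports no path followed from it at a DFT level. Bond orders (Wiberg, IAO basis) and IAO charges are ours, at B3LYP-D3(BJ)/def2-SVP on the set's geometries.

Geometry of the saddle point comes next in my notes. The calculation gives lengths of 0.88 Å for H4a-H4b and 1.61 Å for N4-H4a and 1.29 Å for N4-H4b at the transition state. By these lengths, the departure of the two hydrogens is less symmetric than the forecaster expected. On the two bonds from nitrogen to hydrogen: the bond order of N4-H4a at the transition state, 0.40, is smaller than that of N4-H4b, 0.48. The new bond has a bond order of 0.44 for H4a-H4b at the transition state, and the nitrogen-nitrogen bond has a bond order of 1.51 for N4-N7. On how far each has come: H4a-H4b stands at 44% of its change in bond order, N4-H4a stands at 57% of its change in bond order, and N4-H4b stands at 47% of its change in bond order. For the whole set, the three forming and breaking bonds have made 49% of their change in bond order on average. The charges worth keeping are a charge of -0.28 e on N4, a charge of 0.08 e on H4a and a charge of 0.18 e on H4b.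

Now the energies. The calculation gives a barrier above the reactant that comes to 91.0 kcal/mol. For the step as a whole it gives a reaction energy of 41.3 kcal/mol. For the way back it gives a reverse barrier of 49.7 kcal/mol above the separate products.

Item by item, for calibration. On the new bond: the blind forecast of 1.02 Å for H4a-H4b at the transition state was 0.14 Å too long, which counts as a hit. On one of the breaking bonds: the forecast of 1.40 Å for N4-H4b was 0.11 Å too long, which counts as a hit. On the position of the saddle point: the blind forecast that the transition state would be late does not hold: this is a central transition state. On the height: the blind forecast of 78.0 kcal/mol for the barrier was 13.0 kcal/mol too low.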